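As drawn, the step is `O=[C:1]=[CH2:9].CCO[CH:2]=[CH2:3]>>CCO[C@@H:2]1[CH2:9][C:1](=O)[CH2:3]1`. The step drawn here, read from left to right, is a [2+2] cycloaddition of a ketene with an alkene to a cyclobutanone. Two bonds have to be made, C9-C2 and C1-C3, and each links one molecule to the other. C9-C1, the carbon-carbon double bond of the ketene `[CH2:9]=[C:1]=O`, drops to a single bond. C3-C2, the double bond of the alkene `[CH2:3]=[CH:2]OCC`, an ethyl vinyl ether, drops to a single bond. In the ketene, C1 is the central carbon and carries the oxygen, while C9 is the methylene end. In the alkene, the ethoxy group sits on C2, and C3 is the methylene end. The product `CCO[CH:2]1[CH2:9][C:1](=O)[CH2:3]1` is a single molecule with a four-membered ring of C1, C9, C2 and C3. Its carbonyl carbon C1 is bonded to both methylene carbons, C9 and C3, and the ethoxy-bearing C2 stands across the ring from C1. C2 is drawn with a stereo mark, but it is not a stereocentre: only the atom labels distinguish its ring neighbours, C9 and C3. Both reaction energies are differences between the separate, relaxed molecules of the two sides, product side less reactant side; throughout this class two molecules become one; a single level serves throughout, B3LYP-D3(BJ)/def2-SVP in the gas phase, for geometries and harmonic frequencies too; free energies are for ideal gases at 298.15 K, each species at 1 atm. This step's reaction energy: -22.8 kcal/mol in electronic energy, -7.3 kcal/mol in free energy; the correction is +15.5 kcal/mol. Two molecules end as one, so free motion has turned into vibration: the entropy term alone comes to +12.5 kcal/mol; the remaining +3.0 kcal/mol of the correction comes from zero-point energy and thermal enthalpy. For the 22,021 computed steps of whatever class in which two molecules become one, the largest with 28 non-hydrogen atoms, the median of the corrections is +18.1 kcal/mol and four in five fall between +16.1 kcal/mol and +19.7 kcal/mol; so a step of no known class is estimated by its electronic reaction energy plus 18.1 kcal/mol, with 2.0 kcal/mol as the margin. The margin is too narrow for some kinds of joining, though, whose correction is only about 15 kcal/mol. +17.1 kcal/mol is the median correction of 85 counted steps of this one class; four in five of them lie from +16.0 kcal/mol to +18.3 kcal/mol; this step's own correction lies under that range. For a further step of the class: add 17.1 kcal/mol to its electronic reaction energy to obtain the one in free energy; margin 1.2 kcal/mol (how far that range reaches from its median); the margins told here describe the correction's spread, not the reaction energy's accuracy. Worked on this step, the rule by the count of molecules gives -4.7 kcal/mol; computed: -7.3 kcal/mol; 2.6 kcal/mol apart, outside the count's margin of 2.0 kcal/mol. By the class's median, -22.8 kcal/mol plus 17.1 kcal/mol, the estimate for this step is -5.7 kcal/mol: a gap of 1.6 kcal/mol to the computed -7.3 kcal/mol, outside the class's margin of 1.2 kcal/mol; here the class's rule comes nearer.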